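One pair of starting structures, the nitrone `C/[N+:4]([O-:7])=[CH:8]/c1cccc(Cl)c1` and the terminal alkyne `FC(F)[C:2]#[CH:3]`, can go two ways, and the two ways differ in one matter: which alkyne carbon meets which end of the nitrone. The nitrone carries a methyl group on N4 and a chlorophenyl group on C8, with a positive formal charge on N4 and a negative one on O7. In the alkyne, the triple bond joins C2, which bears the difluoromethyl group, to C3, which bears a hydrogen.

The substituted carbon at oxygen path is drawn as `C/[N+:4]([O-:7])=[CH:8]/c1cccc(Cl)c1.FC(F)[C:2]#[CH:3]>>C[N:4]1[O:7][C:2](C(F)F)=[CH:3][C@H:8]1c1cccc(Cl)c1`; there C8-C3 and O7-C2 form. The substituted carbon at carbon path is drawn as `C/[N+:4]([O-:7])=[CH:8]/c1cccc(Cl)c1.FC(F)[C:2]#[CH:3]>>C[N:4]1[O:7][CH:3]=[C:2](C(F)F)[C@@H:8]1c1cccc(Cl)c1`; there C8-C2 and O7-C3 form. Each path is treated as one reaction step, and the bonds made are two in each case. Each product holds a five-membered ring of N4, O7, C2, C3 and C8, in which C8-N4 drops to a single bond and C2-C3 stands as a double bond. The products part company at the difluoromethyl-bearing carbon: C2 is bonded to O7 in one ring and to C8 in the other.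

For the discussion of these bonds and atoms, by bond order is meant the Wiberg bond order in the IAO basis, by charge the IAO charge, at B3LYP-D3(BJ)/def2-SVP. Three questions stay open. How far have the new bonds come at each transition state? How high is each barrier? And what distinguishes the two transition states from each other?

At the transition state of either path, the reacting atoms form a ring of five atoms. The optimised structure on the way to `C[N:4]1[O:7][C:2](C(F)F)=[CH:3][C@H:8]1c1cccc(Cl)c1` has C8-C3 at 2.19 Å and O7-C2 at 2.06 Å at the transition state of the substituted carbon at oxygen path. On the way to `C[N:4]1[O:7][CH:3]=[C:2](C(F)F)[C@@H:8]1c1cccc(Cl)c1`, the corresponding structure has C8-C2 at 2.25 Å and O7-C3 at 2.00 Å at the transition state of the substituted carbon at carbon path. How do the two new bonds of this second structure stand against each other? O7-C3 and C8-C2 are about equally far along at the transition state of the substituted carbon at carbon path. Placed along the reaction as a whole, the transition state is early in both paths.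

Energies come next. Unless something else is named, barriers are counted from the separated molecules and given in electronic energy, in the gas phase, at ωB97M-V/def2-TZVP//B3LYP-D3(BJ)/def2-SVP. The calculation sets the two barriers side by side: from the substituted carbon at oxygen path to the substituted carbon at carbon path the barrier in electronic energy above the separated molecules at ωB97M-V/def2-TZVP//B3LYP-D3(BJ)/def2-SVP in the gas phase goes down by 1.3 kcal/mol, from 11.5 kcal/mol to 10.2 kcal/mol. On these barriers, the substituted carbon at carbon path is favoured over the substituted carbon at oxygen path, of the paths computed.

What, then, distinguishes the two transition states at the level of the atoms? Starting with the atoms of the nitrone, the two paths are about the same in the charge on C8 and the charge on O7, all at the transition state. The alkyne carbons come next, with C3 with a charge of -0.23 e at the transition state of the substituted carbon at oxygen path and C2 with a charge of -0.02 e. Its rival shows C2 with a charge of -0.15 e at the transition state of the substituted carbon at carbon path and C3 with a charge of -0.10 e. These four values concern two atoms in two roles: C3 meets C8 on one path and O7 on the other, and C2 does the reverse.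

The two rings are isomers, and each product has its own energy relative to the starting molecules. How do the two reaction energies compare? The reaction energy in electronic energy between the separate, relaxed molecules of the two sides at ωB97M-V/def2-TZVP//B3LYP-D3(BJ)/def2-SVP in the gas phase on the substituted carbon at oxygen path, -49.9 kcal/mol, is higher than that on the substituted carbon at carbon path, -52.6 kcal/mol.

One comparison of the barriers remains, and it lets the reader set the method that supplied the geometries beside the one used for the energies so far. How do the two paths compare with that method? The barrier in electronic energy above the separated molecules at B3LYP-D3(BJ)/def2-SVP in the gas phase on the substituted carbon at carbon path, 5.7 kcal/mol, is lower than that on the substituted carbon at oxygen path, 7.6 kcal/mol.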